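`[CH2:1]=[N+:7]=[N-:2].C[C:9]#[C:6]Cc1ccccc1`

Both reactions start from `[CH2:1]=[N+:7]=[N-:2]` and an alkyne that carries a methyl group on C9. Drawn for the benzyl member, the reaction is `[CH2:1]=[N+:7]=[N-:2].C[C:9]#[C:6]Cc1ccccc1>>C[C:9]1=[C:6](Cc2ccccc2)[CH2:1][N:7]=[N:2]1`. C1 forms a new bond to C6, N2 forms a new bond to C9, and the ring that closes holds five atoms: C1, N7, N2, C9 and C6. In the same step C1-N7 drops to a single bond, and C6-C9 ends as the double bond of the ring.

Only one thing differs: the group on C6. The benzyl member has the alkyne `C[C:9]#[C:6]Cc1ccccc1`, and the difluoromethyl member has `C[C:9]#[C:6]C(F)F`. The group sits on an atom that gains a bond, and the neighbouring C9 gains the other new bond. What does this exchange do to the barrier? Does it touch the bond at C6 alone, or also the bond at C9? What happens to the charge on these two carbons?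

Throughout, energies are given in electronic energy at ωB97M-V/def2-TZVP//B3LYP-D3(BJ)/def2-SVP in the gas phase and a barrier is counted from the complex of the two partners, unless something else is named. For the barrier itself, going from the benzyl member to the difluoromethyl member lowers the barrier in electronic energy above the complex of the two partners at ωB97M-V/def2-TZVP//B3LYP-D3(BJ)/def2-SVP in the gas phase by 6.5 kcal/mol, from 23.1 kcal/mol to 16.6 kcal/mol.

Now the two transition states. Bond orders are Wiberg bond orders in the IAO basis and charges are IAO charges, at B3LYP-D3(BJ)/def2-SVP. As for their place on the path, the transition state is early in both members. The bond to ask about next is C1-C6, formed at the carbon that bears the changed group. In the calculation, the two members are about the same in the C1-C6 distance, the charge on C1 and the charge on N2, all at the transition state. The other new bond is N2-C9, at the neighbour of C6. For that bond, N2-C9 at the transition state of the benzyl member, 2.35 Å, is shorter than that bond at the transition state of the difluoromethyl member, 2.39 Å.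

Both paths end in a ring, `CC1=C(Cc2ccccc2)CN=N1` for the benzyl member and `CC1=C(C(F)F)CN=N1` for the difluoromethyl member. As for the energy of the whole step, the reaction energy in electronic energy between the minima at the two ends of the path at ωB97M-V/def2-TZVP//B3LYP-D3(BJ)/def2-SVP in the gas phase for the benzyl member, -52.1 kcal/mol, is higher than that for the difluoromethyl member, -55.7 kcal/mol.

Back at the transition states, the two carbons of the alkyne remain to be compared. At the carbon that bears the group, the charge on C6 at the transition state of the difluoromethyl member, -0.14 e, is more negative than that at the transition state of the benzyl member, -0.09 e. At its neighbour, the charge on C9 at the transition state of the benzyl member, -0.07 e, is more negative than that at the transition state of the difluoromethyl member, -0.03 e. Does the charge on C9 go along with the barrier in this pair? In this pair the lower barrier in electronic energy above the complex of the two partners at ωB97M-V/def2-TZVP//B3LYP-D3(BJ)/def2-SVP in the gas phase goes with the less negative charge on C9 at the transition state.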